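The bonds that have to break in `CC[C@@H]1[C@@H](C)[C@H:4]2[CH:7]=[N:9][C@:8]1(C)[N:1]=[N:6]2>>CC[C@@H]1[C@@H](C)[CH:4]=[CH:7][N:9]=[C:8]1C.[N:6]#[N:1]` are C8-N1 and N6-C4, and no pair of atoms that stands apart on the left is joined on the right. The step drawn here, read from left to right, is a retro-Diels-Alder loss of dinitrogen from the bicyclic adduct of an azine and an alkene. The reactant is a bicycle with C4 and C8 as its bridgeheads, and three bridges of two atoms each link them. One bridge is the doubly bonded pair N1 and N6, with N1 on C8 and N6 on C4. A second is the doubly bonded pair C7 and N9, with C7 on C4 and N9 on C8. The third is a pair of singly bonded carbons: the one on C4 bears a methyl group and the one on C8 bears an ethyl group. Any two bridges make a six-membered ring. C4 and C7 carry one hydrogen each, C8 carries a methyl group, and N9 carries no hydrogen. On the product side, N1 and N6 make up the dinitrogen, and N1-N6 rises to a triple bond. The other product is a single six-membered ring with N9 as its one nitrogen atom. In it, C4-C7 rises to a double bond, C7-N9 drops to a single bond, and C8-N9 rises to a double bond. C4 and C8 are stereocentres in the reactant and doubly bonded ring carbons in this product. By reaction energy is meant the difference between the separate, relaxed molecules of the two sides; electronic energies in the gas phase are used throughout; only the level of the energy changes: the geometries are those of B3LYP-D3(BJ)/def2-SVP. At B3LYP-D3(BJ)/def2-SVP this step's reaction energy is -31.2 kcal/mol; at B3LYP-D3(BJ)/def2-TZVP it is -37.4 kcal/mol: the reaction energy shifts by -6.2 kcal/mol. Among the 538 steps counted for this class, shifts run from -6.4 kcal/mol to -5.3 kcal/mol in eight cases of ten, with a median of -5.9 kcal/mol; this step, one of those counted, lies inside that span. For a further step of this class, its reaction energy at B3LYP-D3(BJ)/def2-SVP less 5.9 kcal/mol stands for the one at B3LYP-D3(BJ)/def2-TZVP, allowing 0.6 kcal/mol, as far as that span reaches from the median; such a margin covers the move from one level to the other and says nothing of the error left at the second. This step by the rule: -31.2 kcal/mol less 5.9 kcal/mol comes to -37.1 kcal/mol, where B3LYP-D3(BJ)/def2-TZVP gives -37.4 kcal/mol, 0.3 kcal/mol away, inside the margin.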